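Next to the metal sit the groups that do the work here, and we put the whole step on the board: `[Rh+2:4]<-1<-2<-3<-4(<-[n:2]5c6N(C)S(=O)(N=C(c6nc(-c6ccco6)c5-c5occ[cH:6]5)N)=O)(<-[cH]5[cH]4[cH]3[cH-]2[cH]15)[O:1]C(=[O:5])C(C)(C)C>>[Rh+2:4]1<-2<-3<-4<-5(<-[n:2]6c(c(nc7c6N(C)S(N=C7N)(=O)=O)-c6occc6)-c6[c:6]1cco6)(<-[O:1]=C(C(C)(C)C)[OH:5])<-[cH-]1[cH]5[cH]4[cH]3[cH]12`. In the starting complex Rh4 bears cyclopentadienyl and pivalate. The ring nitrogen N2 of the pyrazine also sits on Rh4, and the furan on the pyrazine carbon beside N2 offers C6 with its hydrogen H6. The pivalate reaches the metal through O1 and leaves its carbonyl oxygen O5 open to H6. Both geometries and energies were obtained with the neural network potential OrbMol v2. Arrows mark atoms through which ligands lend electrons to the metal, and neighbouring carbons with arrows are held side-on as one unit. The drawing leaves it out, but at the start C6 is in contact with Rh4. In the drawing Rh4-C6 and H6-O5 form while C6-H6 breaks. The step is a metalation of an aromatic carbon by rhodium, with the proton passed to a bound carboxylate. The whole is a singly charged cation, computed without a counterion.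

The forecaster saw the drawing, the kind of step and a note on the starting form, and no number, and it judged the start well organised, with most of the cost of pre-organisation already paid and only a concerted proton transfer to the free carbonyl oxygen O5 left to run through a compact six-membered arrangement. It reasoned that the plain cyclopentadienyl ring and the electron-poor pyrazine, fused to the sulfonyl ring, left the metal electrophilic and uncrowded. It took the electron-rich furan position, its fairly acidic hydrogen and the somewhat stronger basicity of pivalate as further help toward a low barrier, while strain in forming the five-membered metallacycle, with a twist between the two rings, cost something. For the thermodynamics it weighed a strong bond from metal to furyl and a good bond from oxygen to hydrogen against the lost carbon to hydrogen and metal to carboxylate bonds, noted that neutral acid held through its carbonyl was a weaker ligand than anionic pivalate, and settled on a step near thermoneutral, slightly downhill. At the transition state it pictured Rh4-C6 nearly formed and C6-H6 substantially stretched, with the hydrogen roughly midway in its transfer.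

Now we turn to the calculation and start with the forming bond at carbon. Before the step Rh4-C6 is 2.50 Å, at the transition state 2.19 Å, after the step 2.02 Å. The guess for Rh4-C6 at the saddle point, 2.17 Å, lay 0.02 Å too short. Next we follow the hydrogen as it leaves. Before the step C6-H6 is 1.08 Å, at the transition state 1.30 Å. The forecast of 1.36 Å for C6-H6 in the transition structure ended up 0.06 Å too long. Then we look at where that hydrogen lands. At the saddle point H6-O5 is 1.32 Å, after the step 0.98 Å. The angle C6-H6-O5 is 171° at the transition state. We also track the two bonds that stay on the metal throughout. At the transition state Rh4-N2 is 2.12 Å; it is 2.10 Å before the step and 2.14 Å after the step, and at the transition state Rh4-O1 stands at 2.08 Å; it is 2.03 Å before the step and 2.14 Å after the step. The angles at Rh4 complete the picture. At the saddle point the angle O1-Rh4-C6 comes to 96°, and the angle N2-Rh4-C6 is 80° in the transition state and 78° after the step.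

For the energies we add one further layer. OrbMol v2 imitates ωB97M-V/def2-TZVPD, and a small network trained at this level on similar steps corrected the electronic energies. Electronic energies contain no zero-point energy, while a hydrogen moves in this step. Gas-phase electronic energy is meant, measured from the first minimum. The step takes a climb of 9.7 kcal/mol to the saddle point. The barrier comes from a single starting conformer. On the barrier the forecaster offered 10.5 kcal/mol, which is 0.8 kcal/mol too high. Counted from the start, the final form is 7.7 kcal/mol lower. The guess for the end minus the start, -2.5 kcal/mol, proved 5.2 kcal/mol too high. The final form then faces a return barrier of 17.4 kcal/mol. Opening the carboxylate chelate comes before this step and is not in the barrier. The earlier and later steps of the cycle were not calculated.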